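Which bonds change in this step, and what sits around them? Take the drawing as it stands, `CS[C:4](=[S:9])[O:3][CH2:2][CH2:8]C(C)(C)C>>CS[C:4]([SH:9])=[O:3].CC(C)(C)[CH:8]=[CH2:2]`: C4 carries a methylthio group, and C8 carries a tert-butyl group. The step drawn here, read from left to right, is a Chugaev elimination. On the left stands one molecule, `CS[C:4](=[S:9])[O:3][CH2:2][CH2:8]C(C)(C)C`. Its C4 is bonded doubly to S9 and singly to O3; O3 is joined to the methylene carbon C2, and C2 to C8, which bears H8, a second hydrogen and the tert-butyl group. The right side holds two molecules: `CS[C:4](=[O:3])[SH:9]`, in which C4 bears O3, S9 and the methylthio group, and the alkene `[CH2:2]=[CH:8]C(C)(C)C`, which has the tert-butyl group on C8 and a methylene end at C2. The new bond is H8-S9, and the two bonds that are gone are H8-C8 and C2-O3. C8-C2 rises to a double bond, O3-C4 rises to a double bond, and C4-S9 drops to a single bond. H8 passes from C8 to S9, and at the transition state the reacting atoms form a ring of six atoms. Reaction energies are differences between the separate, relaxed molecules of the two sides; one set of geometries, optimised at B3LYP-D3(BJ)/def2-SVP, serves both levels; the energies are electronic, in the gas phase. For this step the calculation gives a reaction energy of 9.3 kcal/mol at B3LYP/def2-SVP and of 16.5 kcal/mol at B3LYP-D3(BJ)/def2-SVP; that is a shift of +7.2 kcal/mol. Among the 148 steps counted for this class, the shift has its median at +7.6 kcal/mol; +5.4 kcal/mol to +10.0 kcal/mol holds eight of ten; this step is among those counted and lies inside that span. On a further step of the class, add 7.6 kcal/mol to the value at B3LYP/def2-SVP, and the result estimates its reaction energy at B3LYP-D3(BJ)/def2-SVP, with a margin of 2.4 kcal/mol, as far as that span reaches from the median; such a margin covers the move from one level to the other and says nothing of the error left at the second. On this step: 9.3 kcal/mol plus 7.6 kcal/mol gives 16.9 kcal/mol, where B3LYP-D3(BJ)/def2-SVP gives 16.5 kcal/mol, 0.4 kcal/mol away, inside the margin.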